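I start with what the forecaster could see: the structures, the bonds that change, the level, the medium and what was asked. It saw no number of the calculation. So I write the step down as it stands: `CC(C)N1C(=O)[CH:9]=[CH:7]C1=O.C[C:2](=[O:4])[O:8][OH:3]>>CC(C)N1C(=O)[C@H:9]2[C@@H:7](C1=O)[O:3]2.C[C:2]([OH:4])=[O:8]`.

As drawn, from left to right, this step is an epoxidation of an alkene by a peracid (the Prilezhaev reaction).

Partner A is `CC(C)N1C(=O)[CH:9]=[CH:7]C1=O`, which bears C7 and C9, and partner B is `C[C:2](=[O:4])[O:8][OH:3]`, which bears C2, O3, O4, H3 and O8.

I read partner A. It is a five-membered ring with one nitrogen, and that nitrogen carries the isopropyl group. C7 and C9 are joined by a double bond, and each of them stands next to a carbonyl group of the ring. Now partner B. C2 carries a methyl group, a double bond to O4 and a single bond to O8. O8 is bonded to O3, and O3 is bonded to H3. Which bonds must change? C9-O3, C7-O3 and H3-O4 form, while O3-H3 and O3-O8 break. That makes three bonds formed and two broken. C9-C7 drops to a single bond. C2-O4 drops to a single bond, and O8-C2 gains double-bond character. The product of partner A carries a new three-membered ring with one oxygen in it, fused to the five-membered ring. The other product is a carboxylic acid.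

Now the forecaster's line of thought. The forecaster reasoned that the oxygen transfer relied on donation from the alkene pi bond into the weak oxygen-oxygen antibonding orbital. The forecaster reasoned that the two ring carbonyl groups drew electron density out of that double bond. The forecaster expected a barrier above that of a simple alkene with the same peracid. The forecaster thought that dispersion and the cyclic hydrogen transfer would keep the barrier from climbing further. It guessed one figure for that barrier. The forecaster assumed that C7 and C9 were chemically equivalent, so the two forming distances should be nearly equal. It guessed a value for each of them. The forecaster reasoned that a less nucleophilic alkene would shift the transition state toward product. The forecaster judged that the geometry would still sit between reactant and product, and it concluded that the transition state would be central.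

Now I turn to the calculation. Before any energy I set the ground: the setting, unless another is named: electronic energy, B3LYP-D3(BJ)/def2-SVP, the gas phase, with a barrier measured from the separated molecules.

How high is the climb? The calculation gives a barrier that comes to 17.2 kcal/mol above the separated molecules, in electronic energy at B3LYP-D3(BJ)/def2-SVP in the gas phase. The blind forecast of 22.0 kcal/mol for the barrier in electronic energy above the separated molecules at B3LYP-D3(BJ)/def2-SVP in the gas phase was 4.8 kcal/mol too high.

For the whole step there is a reaction energy of -40.7 kcal/mol between the separate, relaxed molecules of the two sides, in electronic energy at B3LYP-D3(BJ)/def2-SVP in the gas phase.

Next I go to the saddle point itself. It carries a single imaginary frequency of 499i cm-1, and the path has a single stage.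

What about the new bonds to O3? The optimised structure has C9-O3 measuring 1.99 Å at the transition state. The forecast of 2.06 Å for C9-O3 was 0.07 Å too long, which counts as a hit.

On the other carbon, the same structure has C7-O3 measuring 1.98 Å. The forecast of 2.02 Å for C7-O3 was 0.04 Å too long, which counts as a hit.

The closed ring has C9-O3 measuring 1.43 Å at the product end of the path and C7-O3 measuring 1.43 Å.

What of the bond that breaks? The path opens with O3-O8 measuring 1.43 Å at the reactant end of the path and reaches O3-O8 measuring 1.88 Å at the transition state.

Then the moving hydrogen. H3-O4 at the transition state, 1.46 Å, is longer than O3-H3, 1.06 Å.

I want to know where the charge goes, and that needs a convention: charges are IAO charges and bond orders are Wiberg bond orders in the IAO basis.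

Partner A has given up 0.28 e of charge at the transition state, and partner B has taken up 0.28 e of charge at the transition state.

The atom to watch is O8, which shows -0.15 e on O8 at the reactant end of the path, then -0.34 e on O8 at the transition state.

Now the bond orders. The bond order of C9-O3 at the transition state, 0.37, and that of C7-O3, 0.37, are about the same. The bond order of O3-O8 at the transition state, 0.48, is smaller than that of O3-H3, 0.62.

How far has each bond come? C9-O3 stands at 40% of its change in bond order at the transition state, and C7-O3 stands at 41% of its change in bond order. O3-O8 stands at 51% of its change in bond order. H3-O4 stands at 24% of its change in bond order, and O3-H3 stands at 23% of its change in bond order.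

As for the sequence, along the path O3-O8 changes before O3-H3.

One figure remains for the whole set. The several forming and breaking bonds have made 36% of their change in bond order on average at the transition state.

The blind forecast that the transition state would be central does not hold: the saddle point is early.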